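Student: Looking at `C/[N:9]=[CH:3]/[CH:2]=[C:6](/C1CCC1)[CH3:8]>>C[NH:9]/[CH:3]=[CH:2]\[C:6](C1CCC1)=[CH2:8]`, what happens to the bonds, how high is the climb, and where on the way does the transition state lie?

Tutor: Start with the atoms as they are drawn. N9 carries a methyl group and stands double-bonded to C3, and C3 bears one hydrogen and is joined to C2. C2 is double-bonded to C6. C6 carries a cyclobutyl ring and the methyl carbon C8, and H8 is one of the three hydrogens on C8. On the right of the arrow, the former H8 stands on N9 and C8 has become a methylene end. So H8-C8 breaks and H8-N9 forms. C8-C6 rises to a double bond and C2-C3 rises to a double bond, while C6-C2 drops to a single bond and C3-N9 drops to a single bond.

The step drawn here, read from left to right, is a [1,5] sigmatropic shift of hydrogen from a methyl group, cis to the imine carbon and facing the lone pair of nitrogen, to the nitrogen of a 1-azadiene, giving a dienamine.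

Now take the structures alone, before any numbers. The forecaster reasoned that the strong carbon-hydrogen bond would make such a shift slow. It thought that nitrogen would accept the hydrogen more readily than carbon. The barrier should therefore stay below that of an all-carbon chain. The forecaster expected H8 to stand roughly midway at the transition state. It reasoned that the breaking and the forming would be parts of one cyclic event and would change together. The path should then run as a single smooth stage.

Now to the calculation. Energies are given in electronic energy at B3LYP-D3(BJ)/def2-SVP in the gas phase and a barrier is counted from the minimum at the reactant end of the path, unless something else is named. Bond orders are Wiberg bond orders in the IAO basis and charges are IAO charges.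

Take H8 on its way from C8 to N9: the point at 2% of the stretch of the path in which the bonds change has an electronic energy at B3LYP-D3(BJ)/def2-SVP in the gas phase of 8.9 kcal/mol above the minimum at the reactant end of the path, with 1.94 Å for H8-N9 (bond order 0.05), 1.10 Å for H8-C8 (0.88).

Where does the transition state lie? The blind forecast that the transition state would be central holds: judged by how far the bond changes have come at the transition state, 53% on average (under 40% early, over 60% late), the transition state is central; the per cent of the stretch says where it lies on the way, which is another measure.

How high is the barrier? The calculation gives a barrier of 29.2 kcal/mol above the minimum at the reactant end of the path, in electronic energy at ωB97M-V/def2-TZVP//B3LYP-D3(BJ)/def2-SVP in the gas phase. Beside it stands a barrier of 25.4 kcal/mol above the minimum at the reactant end of the path, in electronic energy at B3LYP-D3(BJ)/def2-SVP in the gas phase. The blind forecast of 34.0 kcal/mol for the barrier in electronic energy above the minimum at the reactant end of the path at B3LYP-D3(BJ)/def2-SVP in the gas phase turned out 8.6 kcal/mol too high.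

Do H8-C8 and H8-N9 change together or one after the other? H8-N9 is half changed at 45% of the stretch of the path in which the bonds change, and H8-C8 is half changed at 44% of that stretch. The blind forecast that the two bonds would change together along the path is left without a verdict here.

And the shape of the path? The forecast that the path would run in one stage holds: the path runs in one stage.

Look again at H8 between C8 and N9: the point at 48% of the stretch of the path in which the bonds change has an electronic energy at B3LYP-D3(BJ)/def2-SVP in the gas phase of 25.1 kcal/mol above the minimum at the reactant end of the path, with 1.26 Å for H8-N9 (bond order 0.51), 1.46 Å for H8-C8 (0.37).

The point at 48% of that stretch is not the path's end: its energy stands 22.1 kcal/mol above the minimum at the product end of the path.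

The step has a reaction energy that comes to 3.0 kcal/mol between the minima at the two ends of the path, in electronic energy at B3LYP-D3(BJ)/def2-SVP in the gas phase.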